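`COC[C:2](COC)=[CH:7][CH2:5][N:4]=[N+:8]=[N-:6]`

Two methoxymethyl groups sit on C2 in the reaction as drawn: `COC[C:2](COC)=[CH:7][CH2:5][N:4]=[N+:8]=[N-:6]>>COC[C:2](COC)([CH:7]=[CH2:5])[N:6]=[N+:8]=[N-:4]`. Each is bound to C2 through its methylene carbon, and each has its ether oxygen on that carbon, with a methyl group on the other side of the oxygen. Neither oxygen is a reacting atom. C2 bears no hydrogen. Its neighbour C7 bears one hydrogen and is otherwise bound to C2 and C5, and C5 bears two hydrogens and the azide group, bound through N4.

What are the two molecules? The reactant is an open-chain allylic azide: the carbon-carbon double bond joins C2 to C7, and the azide stands on C5, the methylene carbon next to C7. In its azide group N8 is the central nitrogen, with a formal plus charge, and N6 the terminal one, with a formal minus charge. The product is an isomer of the reactant and also an azide: C2 carries the azide group through N6, beside the two methoxymethyl groups and a vinyl group made of C7 and C5. There N4 is the terminal nitrogen, with the formal minus charge, and C5 is a methylene end bound to no nitrogen.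

As drawn, from left to right, this step is a [3,3]-sigmatropic shift of an allylic azide (Winstein rearrangement).

Which bonds are made and which are broken? One bond forms and one breaks. N6-C2 forms, between the terminal nitrogen of the azide and the carbon that bears the two methoxymethyl groups. N4-C5 breaks, between the azide and the methylene carbon.

What happens in the carbon chain between them? C5-C7 rises to a double bond, and C7-C2 drops to a single bond. C7 keeps its hydrogen, and C5 keeps its two.

And in the nitrogen chain? N8 stays bound to both N4 and N6, and N4-N8 and N8-N6 are each drawn as a double bond on both sides of the reaction. What differs in the drawing is the place of the formal minus charge: on N6 in the reactant, on N4 in the product.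

What stays outside the change? Both methoxymethyl groups stay on C2 as drawn, and C2 goes from three neighbouring heavy atoms to four.

Counted from the minimum at the reactant end of the path, the energies are electronic, at B3LYP-D3(BJ)/def2-SVP in the gas phase; how far a bond has come is measured by the share made of its change in Wiberg bond order from end to end of the path. 22.1 kcal/mol is the barrier, +2.9 kcal/mol the reaction energy. The saddle point in numbers: N6-C2 2.14 Å (bond order 0.32) and N4-C5 2.13 Å (bond order 0.35).

The 55 steps of its class, computed alike, have a median of 52% for how far the two forming and breaking bonds have come at the saddle point, and eight of ten lie between 50% and 54%; here it is 49% on the mean: this step lies at the lower edge of that span, within a point of its end. Halved at the median of their reaction energies, +3.5 kcal/mol, these steps show a median of 50% at the saddle points of the less uphill half and of 54% in the other half: in this class the bonds have come less far at the saddle points of the less uphill steps; this step is of the less uphill half. The 159 classes computed alike, cut in three by their median reaction energies: in the most downhill third (-108.0 kcal/mol to -34.6 kcal/mol) the classes' saddle points lie at a median of 26%, in the middle third at 39%, in the third at the uphill end (-9.5 kcal/mol to +38.3 kcal/mol) at 51%; this step's class, at +3.5 kcal/mol, is of the last third; for related steps textbooks know this direction, the more downhill the earlier the saddle point, as the Hammond postulate.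

Of every 100 steps of this step's class 0 have the bond in N6-C2's place further along at the saddle point, 93 the one in N4-C5's place, and in 7 the two are level or no call can be made; in this step N4-C5 is the further along. Eight of ten or more of the steps of this step's class keep within 2 points of its median; allow for as much on a next step of the class; less far the less uphill that next step is.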